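Which bonds have to be made and broken in the step `C[Si](C)(C)[N:5]=[N+:9]=[N-:1].C[C:7]#[CH:3]>>C[Si](C)(C)[n:5]1[n:9][n:1][c:7](C)[cH:3]1`, and where does this step stand in its class?

The step drawn here, read from left to right, is a 1,3-dipolar cycloaddition of an azide to an alkyne.

Two bonds form, N5-C3 and N1-C7, and no bond breaks outright. On the left, N5 and N1 are the two end nitrogens of the azide chain of trimethylsilyl azide; N9 is its central nitrogen, with a formal positive charge, and N1 carries a formal negative charge. C3 and C7 are the two carbons of the triple bond of propyne, the second molecule on the left. N5 bears the trimethylsilyl group, and N1 bears no substituent. C3 bears a hydrogen atom, and C7 bears a methyl group. The new bonds join the nitrogen with the silyl group to the carbon with the hydrogen, and the bare end nitrogen to the carbon with the methyl group. On the right stands a single molecule, a neutral triazole whose five-membered ring consists of N5, N9, N1, C7 and C3. N5-N9 and N9-N1, the double bonds of the azide chain, and C3-C7, the triple bond of propyne, are bonds of that ring in the product.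

One set of geometries, optimised at B3LYP-D3(BJ)/def2-SVP, serves both levels; all energies are electronic energies in the gas phase; by reaction energy is meant the difference between the separate, relaxed molecules of the two sides. For this step the calculation gives a reaction energy of -62.8 kcal/mol at M06-2X/def2-TZVP and of -66.4 kcal/mol at ωB97M-V/def2-TZVP, a shift of -3.6 kcal/mol. Within the class, over 427 counted steps, the median shift is -3.5 kcal/mol and eight of ten fall between -4.5 kcal/mol and -3.1 kcal/mol; this step, one of those counted, lies inside that span. For a further step in this class, the estimate of the reaction energy at ωB97M-V/def2-TZVP is the value at M06-2X/def2-TZVP less 3.5 kcal/mol, usually to within 1.0 kcal/mol (how far the span above reaches from its median); that margin is on the change of level alone. Worked on this step, -62.8 kcal/mol less 3.5 kcal/mol makes -66.3 kcal/mol; the value computed at ωB97M-V/def2-TZVP is -66.4 kcal/mol, a gap of 0.1 kcal/mol, inside the margin.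

How often such an estimate holds was counted on some computed cases of the class; for further cases it may hold less often.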